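On seeing `[CH2:9]=[S+:2][O-:5].C[C:4](C)=[CH:8]C(=O)C(F)(F)F>>C[C:4]1(C)[CH2:9][S:2][O:5][C@H:8]1C(=O)C(F)(F)F`, the opening thought is a question: which of the two new ring bonds runs ahead? As drawn, from left to right, this step is a 1,3-dipolar cycloaddition of a sulfine (a thiocarbonyl oxide) to an alkene. Partner A is `[CH2:9]=[S+:2][O-:5]`, which bears S2, O5 and C9, and partner B is `C[C:4](C)=[CH:8]C(=O)C(F)(F)F`, which bears C4 and C8. In partner A, S2 stands between the methylene end C9 and the oxygen O5, with a formal positive charge on S2 and a formal negative charge on O5. In partner B, C4 carries two methyl groups, C8 carries a hydrogen and the trifluoroacetyl group, and a double bond joins these two carbons. The bonds C9-C4 and O5-C8 form, and the product holds a ring of five atoms: C4, C9, S2, O5 and C8. C9-S2 and C4-C8 each drop to a single bond in the same step. In the product, S2 stands between C9 and O5, C4 keeps its two methyl groups and C8 keeps the trifluoroacetyl group.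

The forecaster reasoned that C9 would be the nucleophilic end of the dipole. It reasoned that the trifluoroacetyl group would polarise the alkene and make C4 the electrophilic site. C9-C4 should therefore be well advanced at the transition state, and O5-C8 should still be long. The forecaster thought that the trifluoroacetyl group would ease the barrier, and it thought that the two methyl groups on C4 would make the C9-C4 contact harder. The forecaster argued that the dipole would be small and fairly reactive. The forecaster judged that the barrier above the complex of the two partners would reflect all of these effects. One bond well advanced and the other still long should put the transition state midway along the path.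

The optimised saddle point is exo, with the carbonyl of the trifluoroacetyl group s-cis to the C4-C8 double bond, and its reacting atoms form a ring of five atoms. It has a single imaginary frequency of 476i cm-1, and the path has a single stage. The contact that closes on the methyl-bearing carbon comes with two values: a C9-C4 distance of 1.55 Å at the product end of the path and a C9-C4 distance of 2.00 Å at the transition state. The forecast of 2.20 Å for C9-C4 was 0.20 Å too long. For the contact that closes on the carbon bearing the trifluoroacetyl group, the two values are an O5-C8 distance of 1.41 Å at the product end of the path and an O5-C8 distance of 2.44 Å at the transition state. The forecast of 2.50 Å for O5-C8 was 0.06 Å too long, which counts as a hit.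

By bond order is meant the Wiberg bond order in the IAO basis, by charge the IAO charge, at B3LYP-D3(BJ)/def2-SVP. How far has each bond come along the path? The saddle point carries a bond order of 0.51 for C9-C4 at the transition state and a bond order of 0.24 for O5-C8. Elsewhere in the ring it shows a bond order of 1.27 for C9-S2, a bond order of 1.34 for C4-C8 and a bond order of 1.22 for S2-O5. C9-C4 has covered 52% of the way to its product bond order, and O5-C8 has covered 24% of the way to its product bond order. On average the two forming bonds stand at 38% of their change in bond order. The blind forecast that the transition state would be central does not hold: the saddle point is early. As for the sequence, along the path O5-C8 lags behind C9-C4. Of the stretching of the two forming bonds in the imaginary mode, C9-C4 makes up 94%. The atoms of the oxygen contact can be followed by their charges as well. O5 has -0.77 e on O5 at the reactant end of the path and then -0.69 e on O5 at the transition state. C8 has -0.23 e on C8 at the reactant end of the path and then -0.16 e on C8 at the transition state.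

The partners can also be read through their frontier orbitals, and two pairings exist, each running from the HOMO of one partner to the LUMO of the other. The calculation has a gap of 5.0 eV from the HOMO of partner A to the LUMO of partner B at B3LYP-D3(BJ)/def2-SVP, and the opposite pairing has a gap of 5.2 eV from the HOMO of partner B to the LUMO of partner A at B3LYP-D3(BJ)/def2-SVP.

Energies come next. The level is B3LYP-D3(BJ)/def2-TZVP//B3LYP-D3(BJ)/def2-SVP in the gas phase and the energies are given in electronic energy, unless something else is named; a barrier is counted from the complex of the two partners. What does it cost to bring the partners into the shape of the saddle point? The electronic distortion energy of partner A at B3LYP-D3(BJ)/def2-SVP in the gas phase, 13.9 kcal/mol, is smaller than that of partner B, 15.9 kcal/mol. Set against both stands an electronic interaction energy of -20.6 kcal/mol between the two distorted partners at the transition state at B3LYP-D3(BJ)/def2-SVP in the gas phase. From the complex, the climb comes to an 18.5 kcal/mol barrier in electronic energy above the complex of the two partners at B3LYP-D3(BJ)/def2-SVP in the gas phase. The same saddle point stands at a 9.3 kcal/mol barrier in electronic energy above the separated molecules at B3LYP-D3(BJ)/def2-SVP in the gas phase. Keep basis-set superposition in mind: with a double-zeta basis, partners that sit close use each other's basis functions, so the complex and the saddle point both come out a few kcal/mol too low relative to the separated molecules.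

Continuum models of the surroundings are the next question. Going from the gas phase to a conductor-like polarizable continuum model of toluene at B3LYP-D3(BJ)/def2-SVP, in electronic energy, raises the barrier, counted from the separated molecules, by 1.1 kcal/mol. Going from the gas phase to a conductor-like polarizable continuum model of acetonitrile at B3LYP-D3(BJ)/def2-SVP, in electronic energy, raises the barrier, counted from the separated molecules, by 1.8 kcal/mol. The second family of continuum models gives its own answer. Going from the gas phase to the SMD (solvation model based on density) continuum model of toluene at B3LYP-D3(BJ)/def2-SVP, in electronic energy, moves the barrier, counted from the separated molecules, by 0.8 kcal/mol, which counts as about the same. Going from the gas phase to the SMD (solvation model based on density) continuum model of acetonitrile at B3LYP-D3(BJ)/def2-SVP, in electronic energy, moves the barrier, counted from the separated molecules, by 0.9 kcal/mol, which counts as about the same.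

Between the two ends of the path, the calculation finds a reaction energy in electronic energy between the minima at the two ends of the path at B3LYP-D3(BJ)/def2-TZVP//B3LYP-D3(BJ)/def2-SVP in the gas phase that comes to -12.3 kcal/mol. The climb from the complex remains to be compared across methods. With the saddle point and the minima on both sides kept as optimised at B3LYP-D3(BJ)/def2-SVP, the barrier in electronic energy above the complex of the two partners in the gas phase comes to 18.5 kcal/mol at B3LYP-D3(BJ)/def2-SVP, 18.3 kcal/mol at B3LYP-D3(BJ)/6-31G(d), 16.9 kcal/mol at PBE0-D3(BJ)/def2-SVP, 27.1 kcal/mol at ωB97M-V/def2-TZVP and 23.4 kcal/mol at B3LYP-D3(BJ)/def2-TZVP. The blind forecast of 15.0 kcal/mol for the barrier in electronic energy above the complex of the two partners at B3LYP-D3(BJ)/def2-TZVP//B3LYP-D3(BJ)/def2-SVP in the gas phase was 8.4 kcal/mol too low.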